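The question is how high the barrier of the step `C(O)([C@H]1C[C@@H]1[C@](C(O)=O)(N[C:2](=[O:5])[O:3][C:8]([CH3:1])(C)C)CCC(c1ccccc1)c1ccccc1)=O>>[C:8](C)(=[CH2:1])C.C(c1ccccc1)(CC[C@](C(O)=O)([C@@H]1[C@@H](C(O)=O)C1)N[C:2]([OH:5])=[O:3])c1ccccc1` stands and how long C8-O3 and C1-H1 are at the transition state.

On seeing the structures, the forecaster pictured O5 reaching over to H1 on C1 as the bond from C8 to O3 came apart. As drawn, the step is a loss of isobutene from a tert-butyl carbamate. The forecaster thought the tertiary centre C8 could carry substantial positive charge, so it expected a strongly asynchronous transition state. The forecaster expected C8-O3 to be far advanced in breaking. The forecaster pictured something like a tert-butyl cation paired with a carbamate anion, and it expected a strong stretch of C8-O3 to reflect that ion-pair character. The forecaster expected only a partial proton transfer. C1-H1 should be stretched, with H1 somewhat closer to C1 than to O5 or nearly shared between them.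

For the barrier, the forecaster reasoned that the nitrogen lone pair would make O5 more basic and the departing carbamate a reasonable leaving group. It expected inductive withdrawal by the neighbouring acid groups to help that leaving group a little. The forecaster assumed that the cyclopropane and the diphenylalkyl chain would matter little. The forecaster argued that the charge separation would find no stabilization in the gas phase, and it expected this to keep the barrier up. The forecaster assumed that the loosening of the breaking bond would offset the tight cyclic arrangement, so the free energy barrier should lie near the enthalpic one.

The source of both geometries and energies is a neural network potential, OrbMol v2. The potential approximates ωB97M-V with def2-TZVPD. Electronic energies were corrected by a small network trained on like steps at the potential's target DFT level. Numbers mean gas-phase free energy (Grimme's treatment of low modes, 1 atm and 298 K), measured from the minimum at the start of the path.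

For the height of the step, the calculation returns a 37.3 kcal/mol barrier. The blind forecast of 36.0 kcal/mol for the barrier ended up 1.3 kcal/mol too low. Beside it stands a 9.0 kcal/mol reaction energy, between the path's two minima, the products lying together as one complex. The barrier rests on a single starting conformer.

The geometries come next, beginning with the bond to the tertiary centre. The optimised structures have C8-O3 measuring 1.47 Å at the reactant end and a C8-O3 distance of 2.20 Å in the transition state. The forecast of 2.35 Å for C8-O3 turned out 0.15 Å too long.

The oxygen that receives H1 shows O5-H1 measuring 1.40 Å in the transition structure and an O5-H1 distance of 0.98 Å at the product end of the path.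

Wiberg bond orders stem from GFN2-xTB. The three bonds that break or form show a C8-O3 bond order of 0.20 at the transition state, a C1-H1 bond order of 0.54 and an O5-H1 bond order of 0.28. The carbonyl carbon C2 and the C8-C1 bond complete the set with a C2-O5 bond order of 1.34, an O3-C2 bond order of 1.43 and a C8-C1 bond order of 1.36.

The methyl group supplies the remaining distance, with C1-H1 of length 1.09 Å at the reactant end of the path and a C1-H1 distance of 1.25 Å at the saddle point. The guess of 1.28 Å for C1-H1 came out 0.03 Å too long. Thermal terms stem from the potential without the correction.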